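`CS(=O)(=O)[N:4]=[N+:3]=[N-:2].C[C:1](C)=[CH:5][N+](=O)[O-]`

How does the azide in this reaction join the alkene, and how high is the climb?

Let us begin with the ring of five atoms in which the bonds change: N4, N3, N2, C5 and C1. The reaction as drawn is `CS(=O)(=O)[N:4]=[N+:3]=[N-:2].C[C:1](C)=[CH:5][N+](=O)[O-]>>CS(=O)(=O)[N:4]1[N:3]=[N:2][C@H:5]([N+](=O)[O-])[C:1]1(C)C`. Read the left side atom by atom. The azide is a chain of three nitrogens, N4, N3 and N2, and N4 carries the methylsulfonyl group. In that chain N3 has a formal positive charge and N2 a formal negative one. The alkene has its double bond between C1 and C5; C1 bears two methyl groups, and C5 bears one hydrogen and the nitro group.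

Now read the right side. N4 is bonded to C1 and N2 is bonded to C5, so the three nitrogens and the two carbons have closed into a ring, and N3 and N2 are drawn there as neutral atoms. Two bonds form, N4-C1 and N2-C5. C1-C5 drops to a single bond, and N4-N3 drops to a single bond as well. The methylsulfonyl group stays on N4, and the nitro group stays on C5, which is drawn as a stereocentre in the ring. The step drawn here, read from left to right, is a 1,3-dipolar cycloaddition of an azide to an alkene.

Two conventions come next. Unless the sentence names something else, read every energy as electronic energy at B3LYP-D3(BJ)/def2-SVP in the gas phase and every barrier as measured from the complex of the two partners. By bond order is meant the Wiberg bond order in the IAO basis.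

The atoms to watch are the two pairs that end up bonded, N4 with C1 and N2 with C5. 2% into the stretch of the path in which the bonds change, the electronic energy at B3LYP-D3(BJ)/def2-SVP in the gas phase stands at 14.7 kcal/mol above the complex of the two partners; N4-C1 is 2.45 Å long (bond order 0.06), N2-C5 is 2.61 Å long (0.04).

Where on that stretch does the transition state lie? 43% of the stretch of the path in which the bonds change lies before the transition state. How far have the bond changes come at that place? Judged by how far the bond changes have come at the transition state, 36% on average (under 40% early, over 60% late), the transition state is early; the per cent of the stretch says where it lies on the way, which is another measure. How high is the transition state? The climb to it comes out as a barrier of 24.0 kcal/mol in electronic energy above the complex of the two partners at B3LYP-D3(BJ)/def2-SVP in the gas phase. Beside it stands a barrier of 26.5 kcal/mol in electronic energy above the complex of the two partners at ωB97M-V/def2-TZVP//B3LYP-D3(BJ)/def2-SVP in the gas phase. The path runs in one stage.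

Return now to the pairs N4 with C1 and N2 with C5. 99% into the stretch of the path in which the bonds change, the electronic energy at B3LYP-D3(BJ)/def2-SVP in the gas phase stands at 3.0 kcal/mol below the complex of the two partners; N4-C1 is 1.60 Å long (bond order 0.85), N2-C5 is 1.51 Å long (0.97). The point at 99% of that stretch is not the path's end: its energy stands 10.2 kcal/mol above the minimum at the product end of the path. The step as a whole has a reaction energy of -13.2 kcal/mol in electronic energy between the minima at the two ends of the path at B3LYP-D3(BJ)/def2-SVP in the gas phase.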